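A: How high is the barrier for this step at rhodium?

B: Begin with the drawing. `[Rh+2:6]<-1<-2<-3<-4([O:4]C(C(C)(C)C)=[O:3])(<-[n:1]5c6c(ncc5-c5ccc(O)c[cH:5]5)[nH]c(n6CC5CCOCC5)=O)<-[c]5([c]1([c-]4([c]2(C)[c]53C)C)C)C>>[Rh+2:6]<-1<-2<-3<-4<-5(<-[O:4]=C(C(C)(C)C)[OH:3])(<-[c-]6([c]4([c]1(C)[c]2([c]36C)C)C)C)[c:5]1cc(ccc1-c1cnc2[nH]c(=O)n(c2[n:1]15)CC1CCOCC1)O` The coordinates and energies come from a neural network potential named OrbMol v2.

A: How do I read the contacts at the metal?

B: Arrows in the drawing mark ligand atoms that lend electrons to the metal, and arrows from neighbouring carbons stand for one side-on hold.

A: What sits on the metal, then?

B: The ligands of Rh6 at the start include pentamethylcyclopentadienyl and pivalate. Pivalate holds Rh6 through O4 and leaves O3 free, and N1 of the fused ring system holds the metal as well. The hydroxyphenyl ring hangs on the carbon next to N1, with its hydroxyl group meta to C5. At the start C5 touches Rh6, though no bond is drawn.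

A: And the step itself?

B: What happens here is a carbon-hydrogen cleavage at rhodium in which a bound carboxylate takes the hydrogen. In the drawing Rh6-C5 and H5-O3 form while C5-H5 breaks. The new ring through Rh6, C5 and N1 has five members, and the neutral acid stays on the metal through O4. Opening the carboxylate chelate comes before this step and is not in the barrier.

A: What did the blind forecast say?

B: The forecaster saw the kind of step, the drawing and a short note on the start, and no number. It took the cationic rhodium as electrophilic, with O3 free and quite basic, and judged that much of the reorganisation had been paid for in the starting minimum, since the aryl ring had already turned towards the metal. What remained, it reasoned, was a concerted, ambiphilic proton shift from C5 to O3 while the metal-carbon bond tightened, closing a five-membered metallacycle. The electron-rich pivalate pointed to a modest barrier, the hydroxyl group did little beyond slightly acidifying the hydrogen, and the fused bicycle with its tetrahydropyranylmethyl arm near N1 added some height by pressing against the methylated ring and resisting a planar chelate. It weighed the new metal-aryl and oxygen-hydrogen bonds against the lost carbon-hydrogen bond and the exchange of anionic pivalate for a weaker ligand, the neutral acid held through O4, and called the gas-phase cation only slightly downhill. It placed the saddle fairly late in metal-carbon contact, with the hydrogen roughly midway in transfer.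

A: What did the calculation find?

B: OrbMol v2 approximates ωB97M-V/def2-TZVPD, and a small network taught at this level on like steps corrected the electronic energies. Zero-point energy is not part of the electronic energies, and a hydrogen moves in this step. The complex bears one positive charge in all, and the counterion was left out. Values are gas-phase electronic energy, counted from the starting form. This step has a barrier that comes to 6.8 kcal/mol. The barrier belongs to one starting conformer. The forecast of 12.0 kcal/mol for the barrier came out 5.2 kcal/mol too high.

A: Where does the step end?

B: The step ends 12.2 kcal/mol below its start, and the product faces a return barrier of 19.0 kcal/mol. On the end minus the start the forecaster named -2.0 kcal/mol, which is 10.2 kcal/mol too high.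

A: What does the saddle point look like?

B: Take the forming metal contact first. Rh6-C5 runs from 2.63 Å before the step to 2.22 Å in the transition state and to 2.03 Å after the step. On Rh6-C5 at the saddle point the forecaster named 2.21 Å, which is 0.01 Å too short. Then follow the hydrogen. C5-H5 moves from 1.09 Å before the step to 1.31 Å at the transition state. On C5-H5 in the transition state the forecaster said 1.33 Å, which is 0.02 Å too long. At the transition state H5-O3 is 1.34 Å, after the step 0.98 Å. At the saddle point the angle C5-H5-O3 comes to 163°. Around the metal, the other contacts and angles read as follows. Rh6-O4 is 2.05 Å before the step, 2.11 Å in the transition structure and 2.18 Å after the step. At the saddle point Rh6-N1 stands at 2.16 Å; it is 2.17 Å before the step and 2.14 Å after the step. At the transition state the angle N1-Rh6-C5 is 76°, after the step 78°. The angle O4-Rh6-C5 measures 98° at the saddle point.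

A: What of the rest of the cycle?

B: Just this one step of the cycle was calculated.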